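On seeing the two structures, the forecaster pictured a paired transfer of two hydrogen atoms from a carbon-carbon double bond to a carbon-carbon triple bond. The drawn structures fix the bookkeeping. The reaction is `[CH2:1]=[CH2:2].N[C:9]#[C:5]O>>[CH:1]#[CH:2].N/[CH:9]=[CH:5]\O`, and partner A is `[CH2:1]=[CH2:2]`, which bears C1, C2, H2 and H1, and partner B is `N[C:9]#[C:5]O`, which bears C5 and C9. C1-H1 and C2-H2 break, and C9-H1 and C5-H2 form. C9 carries the amino group and C5 the hydroxy group. The four carbon atoms and the two migrating hydrogen atoms are the reacting atoms, and at the transition state they form a ring of six atoms.

The forecaster reasoned that the step should release some energy, arguing that the triple bond's reduction would give back what the double bond's oxidation would cost and something beyond it. It thought that the doubly substituted alkyne would be an uneasy arrangement that the product would relieve. The forecaster argued that the barrier should nevertheless be very high, because two strong bonds from carbon to hydrogen would have to be loosened at once and a ring with two bridging hydrogen atoms would have to be organised. The forecaster assumed that the amino group would polarise the triple bond, and it expected this to take something off the barrier. From the expected energy release and the cyclic arrangement the forecaster concluded that the saddle point should be central, and it guessed that C2-H2 would be stretched there while C5-H2 would still be somewhat long.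

The geometry of the optimised saddle point comes before any energy. For the hydrogen that arrives at the hydroxy-bearing carbon, the calculation places C5-H2 at 1.35 Å at the transition state. The forecast of 1.42 Å for C5-H2 was 0.07 Å too long, which counts as a hit. The same hydrogen is leaving partner A, and the optimised structure has C2-H2 at 1.36 Å. On this departing contact, the forecast of 1.38 Å for C2-H2 was 0.02 Å too long, which counts as a hit. The other hydrogen shows C9-H1 at 1.39 Å and C1-H1 at 1.34 Å.

How far each bond has come is a matter of bond orders, and bond orders are Wiberg bond orders in the IAO basis and charges are IAO charges, at B3LYP-D3(BJ)/def2-SVP. In these terms C5-H2 stands at 49% of its change in bond order at the transition state, and C2-H2 stands at 51% of its change in bond order. For the second hydrogen, C9-H1 stands at 46% of its change in bond order, and C1-H1 stands at 48% of its change in bond order. Over the set, the four forming and breaking bonds have made 48% of their change in bond order on average, and the computed structure carries a synchronicity of 0.98 at the transition state. Regarding the position of the saddle point, the blind forecast that the transition state would be central holds: the saddle point is central. The motion across it belongs to a single imaginary frequency of 1551i cm-1, and the path runs in one stage.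

The energies remain. By convention, unless something else is named, an energy here is an electronic energy at ωB97M-V/def2-TZVP on geometries from B3LYP-D3(BJ)/def2-SVP in the gas phase, and a barrier is counted from the complex of the two partners. Between the ends of the path the calculation gives a reaction energy in electronic energy between the minima at the two ends of the path at ωB97M-V/def2-TZVP//B3LYP-D3(BJ)/def2-SVP in the gas phase that comes to -7.8 kcal/mol. The climb to the saddle point comes out as a 62.9 kcal/mol barrier in electronic energy above the complex of the two partners at ωB97M-V/def2-TZVP//B3LYP-D3(BJ)/def2-SVP in the gas phase. The blind forecast of 44.0 kcal/mol for the barrier in electronic energy above the complex of the two partners at ωB97M-V/def2-TZVP//B3LYP-D3(BJ)/def2-SVP in the gas phase was 18.9 kcal/mol too low.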